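`CCC(=O)C(C)(C)[c:9]1[n:5][s:1][c:2](=O)[o:3]1>>CCC(=O)C(C)(C)[C:9]#[N+:5][S-:1].O=[C:2]=[O:3]`

`CC(=O)OCC(C)(C)[c:9]1[n:5][s:1][c:2](=O)[o:3]1>>CC(=O)OCC(C)(C)[C:9]#[N+:5][S-:1].O=[C:2]=[O:3]`

The two reactions drawn here belong to one class: read from left to right, each is a loss of carbon dioxide from a 1,3,4-oxathiazol-2-one to a nitrile sulfide.

The single change between the two structures is one group: the propanoyl member carries a propanoyl group where the acetoxymethyl member carries an acetoxymethyl group. The rest of the two reactants is identical. Each holds a five-membered ring of two carbons, one oxygen, one nitrogen and one sulfur. Going round it, C9 is joined to N5, N5 to S1, S1 to C2, C2 to O3, and O3 back to C9. C2 also bears a carbonyl oxygen outside the ring. C9 bears a carbon with two methyl groups, and that carbon bears the changed group. One carbon therefore stands between the changed group and C9, and the group sits further off from the reacting atoms. In the propanoyl member a ketone carbonyl is attached to that carbon; in the acetoxymethyl member a methylene is attached there, joined to the oxygen of an acetate.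

In both reactions two bonds break, C9-O3 and S1-C2. C2-O3 rises to a double bond, and C9-N5 becomes a triple bond. The products are carbon dioxide, made of C2, O3 and the carbonyl oxygen, and a nitrile sulfide with a positive charge on N5 and a negative charge on S1.

At 1.0 kcal/mol or less a gap counts as too close to call; the zero of both barriers is the reactant at its lowest located minimum; both kinds of energy are computed on one set of geometries, optimised at B3LYP-D3(BJ)/def2-SVP, with the harmonic frequencies from there; every barrier below is computed at B3LYP-D3(BJ)/def2-SVP in the gas phase; a free energy here means 298.15 K and an ideal gas at 1 atm for every molecule.

The propanoyl member comes to a barrier of 31.9 kcal/mol in electronic energy, the acetoxymethyl member to one of 34.4 kcal/mol: the two lie 2.5 kcal/mol apart, and the propanoyl member has the lower barrier.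

In free energy, the propanoyl member has a barrier of 29.2 kcal/mol and the acetoxymethyl member one of 30.6 kcal/mol: the propanoyl member has the lower barrier, by 1.4 kcal/mol.

Between electronic energy and free energy the two barriers move by -2.7 kcal/mol (the propanoyl member) and -3.8 kcal/mol (the acetoxymethyl member); taken as the acetoxymethyl member's barrier less the propanoyl member's, the gap is +2.5 kcal/mol in electronic energy and +1.4 kcal/mol in free energy, a move of 1.1 kcal/mol.

Among 189 counted pairs that 157 reactions of the class form, by size, the median move is 3.3 kcal/mol for a barrier and 0.2 kcal/mol for a gap, and eight gaps of ten move by 0.5 kcal/mol or less; 73 of the pairs have a gap that is called in electronic energy: in free energy the order is kept in 64 of these, turned round in none and too close to call in 9; this pair is one of those counted.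

If a further pair of this class is in question, the gap in electronic energy stands for the gap in free energy, give or take 0.5 kcal/mol in eight cases of ten; the barriers themselves move at least twice as far: 3.3 kcal/mol in the median against 0.2 kcal/mol; these numbers are on the change of the kind of energy alone, not on how true the harmonic treatment is.

For this pair the gap's move is 1.1 kcal/mol: beyond the 0.5 kcal/mol that covers eight cases of ten; the order of the two holds, with the propanoyl member the lower in electronic energy as in free energy.

How often such an estimate holds was counted on some computed cases of the class; for further cases it may hold less often.

Outside that comparison, on the same geometries, the more reliable ωB97M-V/def2-TZVP gives electronic barriers of 38.6 kcal/mol for the propanoyl member and 41.8 kcal/mol for the acetoxymethyl member.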